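`CC[C:3](=[O:6])[CH-:4][N+:1]#[C:2]C(C)C`

An ethyl group sits on the carbonyl carbon C3 and an isopropyl group sits on C2 in the step as drawn, `CC[C:3](=[O:6])[CH-:4][N+:1]#[C:2]C(C)C>>CC[c:3]1[o:6][c:2](C(C)C)[n:1][cH:4]1`. C3 carries O6 and is bonded to C4, a carbon with one hydrogen and a formal negative charge. C4 is bonded to N1, which has a formal positive charge and a triple bond to C2. The two ends of that chain are O6 and C2, and the new bond C2-O6 joins them, so a five-membered ring closes. As drawn, from left to right, this step is a ring closure of a C-acyl nitrile ylide to an oxazole. In the product the ethyl group stands on C3 and the isopropyl group on C2, with O6 between them in the ring. C3-O6 drops to a single bond, N1-C2 drops to a double bond, and C4-C3 rises to a double bond.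

How high is the barrier to this step, and how much energy does the step release? How far apart do those numbers stand from one level of theory to the next? The saddle point and the minima on both sides were optimised at B3LYP-D3(BJ)/def2-SVP, and every other level here is a single point on those geometries. Unless something else is named, barriers are counted from the reactant at its lowest located minimum and given in electronic energy, in the gas phase, at B3LYP-D3(BJ)/def2-SVP.

The step faces a barrier that comes to 1.6 kcal/mol in electronic energy above the reactant at its lowest located minimum at B3LYP-D3(BJ)/def2-SVP in the gas phase. The first single point gives a barrier that comes to 1.5 kcal/mol in electronic energy above the reactant at its lowest located minimum at B3LYP-D3(BJ)/def2-TZVP//B3LYP-D3(BJ)/def2-SVP in the gas phase. A second single point gives a barrier that comes to 1.7 kcal/mol in electronic energy above the reactant at its lowest located minimum at M06-2X/6-31G(d)//B3LYP-D3(BJ)/def2-SVP in the gas phase. The third brings a barrier that comes to 1.8 kcal/mol in electronic energy above the reactant at its lowest located minimum at M06-2X/def2-TZVP//B3LYP-D3(BJ)/def2-SVP in the gas phase. The fourth yields a barrier that comes to 1.4 kcal/mol in electronic energy above the reactant at its lowest located minimum at PBE0-D3(BJ)/def2-TZVP//B3LYP-D3(BJ)/def2-SVP in the gas phase. The fifth gives a barrier that comes to 1.5 kcal/mol in electronic energy above the reactant at its lowest located minimum at ωB97X-D/def2-TZVP//B3LYP-D3(BJ)/def2-SVP in the gas phase.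

Now the reaction energies. The step itself comes out with a reaction energy of -39.5 kcal/mol in electronic energy between the reactant and the product, each at its lowest located minimum at B3LYP-D3(BJ)/def2-SVP in the gas phase, and the first single point gives a reaction energy of -37.6 kcal/mol in electronic energy between the reactant and the product, each at its lowest located minimum at B3LYP-D3(BJ)/def2-TZVP//B3LYP-D3(BJ)/def2-SVP in the gas phase. The second and third single points give a reaction energy of -49.5 kcal/mol in electronic energy between the reactant and the product, each at its lowest located minimum at M06-2X/6-31G(d)//B3LYP-D3(BJ)/def2-SVP in the gas phase and a reaction energy of -46.3 kcal/mol in electronic energy between the reactant and the product, each at its lowest located minimum at M06-2X/def2-TZVP//B3LYP-D3(BJ)/def2-SVP in the gas phase. The last two give a reaction energy of -45.0 kcal/mol in electronic energy between the reactant and the product, each at its lowest located minimum at PBE0-D3(BJ)/def2-TZVP//B3LYP-D3(BJ)/def2-SVP in the gas phase and a reaction energy of -45.1 kcal/mol in electronic energy between the reactant and the product, each at its lowest located minimum at ωB97X-D/def2-TZVP//B3LYP-D3(BJ)/def2-SVP in the gas phase.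

How large is each shift in the barrier, taken in the same order? For the first single point, set against B3LYP-D3(BJ)/def2-SVP, B3LYP-D3(BJ)/def2-TZVP//B3LYP-D3(BJ)/def2-SVP moves the barrier, counted from the reactant at its lowest located minimum, by 0.1 kcal/mol: the two values count as about the same; both barriers are in electronic energy in the gas phase. For the second, set against B3LYP-D3(BJ)/def2-SVP, M06-2X/6-31G(d)//B3LYP-D3(BJ)/def2-SVP moves the barrier, counted from the reactant at its lowest located minimum, by 0.1 kcal/mol: the two values count as about the same; both barriers are in electronic energy in the gas phase. For the third, set against B3LYP-D3(BJ)/def2-SVP, M06-2X/def2-TZVP//B3LYP-D3(BJ)/def2-SVP moves the barrier, counted from the reactant at its lowest located minimum, by 0.2 kcal/mol: the two values count as about the same; both barriers are in electronic energy in the gas phase. For the fourth, set against B3LYP-D3(BJ)/def2-SVP, PBE0-D3(BJ)/def2-TZVP//B3LYP-D3(BJ)/def2-SVP moves the barrier, counted from the reactant at its lowest located minimum, by 0.2 kcal/mol: the two values count as about the same; both barriers are in electronic energy in the gas phase. For the fifth, set against B3LYP-D3(BJ)/def2-SVP, ωB97X-D/def2-TZVP//B3LYP-D3(BJ)/def2-SVP moves the barrier, counted from the reactant at its lowest located minimum, by 0.1 kcal/mol: the two values count as about the same; both barriers are in electronic energy in the gas phase.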